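On the left of `C/[C:6](C1CC1)=[S+:8]\[O-:7].COC(=O)[CH:5]=[CH2:3]>>COC(=O)[C@@H:5]1[O:7][S:8][C@:6](C)(C2CC2)[CH2:3]1`, a methyl group and a cyclopropyl group sit on C6, and a methoxycarbonyl group sits on C5. As drawn, from left to right, this step is a 1,3-dipolar cycloaddition of a sulfine (a thiocarbonyl oxide) to an alkene. This sulfine has two forms, and this step starts from the one with the larger group on carbon across from the oxygen; its barrier and reaction energy count from that form alone. The sulfine `C/[C:6](=[S+:8]\[O-:7])C1CC1` is a chain of three atoms: C6 is doubly bonded to S8, which carries a formal positive charge, and S8 is singly bonded to O7, which carries a formal negative charge. The alkene `[CH2:3]=[CH:5]C(=O)OC` is methyl acrylate: C3 is its methylene end, with two hydrogens, and C5 carries one hydrogen beside the ester group. Two bonds form: C6-C3 joins the methylene end to the carbon of the sulfine, and O7-C5 joins the sulfine oxygen to the ester-bearing carbon. C6-S8 drops to a single bond, and C3-C5 drops to a single bond. The product `COC(=O)[C@H:5]1[CH2:3][C@@:6](C)(C2CC2)[S:8][O:7]1` is an uncharged ring of five atoms: C6 now holds methyl, cyclopropyl, S8 and C3, and C5 holds the ester group, one hydrogen, O7 and C3. B3LYP-D3(BJ)/def2-SVP, gas phase, for energies, geometries and harmonic frequencies alike; in this class two molecules meet at the saddle point, and both barriers count from the separated molecules. Vibrations keep half a quantum each even at absolute zero: the zero-point energy; its change on the way to the saddle point goes into the barrier. This step's barrier is 7.4 kcal/mol in electronic energy and 8.9 kcal/mol with zero-point energy: a correction of +1.5 kcal/mol. 491 steps of the class are counted: their median correction is +1.5 kcal/mol, and four of five run from +1.3 kcal/mol to +1.8 kcal/mol; this step's correction lies inside that range. For a further step of the class: its electronic barrier plus 1.5 kcal/mol, margin 0.3 kcal/mol: enough in at least four of five counted steps. Here: 8.9 kcal/mol by the sum, 8.9 kcal/mol by the calculation: 0.0 kcal/mol apart, inside the margin. Oxidised sulfur needs a larger basis than def2-SVP. B3LYP-D3(BJ)/def2-SVP puts this step's electronic barrier too low: on the same geometries ωB97M-V/def2-TZVP gives 19.0 kcal/mol.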